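Study notes, for my own later use. The forecaster saw the structures, the bonds that change, the level, the medium and what was asked; it saw no number of the calculation.

The step: `C/C=C(/C)N[CH:5]=[O:8].[H][H]>>C/C=C(/C)N[CH2:5][OH:8]`. Partner A is `[H][H]`, which bears Ha and Hb, and partner B is `C/C=C(/C)N[CH:5]=[O:8]`, which bears C5 and O8. C5 carries the nitrogen and is double-bonded to O8, and the nitrogen carries an alkenyl group. Hb-Ha breaks, C5-Ha forms, O8-Hb forms, and C5-O8 drops to a single bond. The nitrogen stays on C5, and the alkenyl group takes no part in the bonds that change. The reacting atoms C5, O8, Hb and Ha form a ring of four atoms at the transition state.

The forecaster reasoned that a four-centre addition of dihydrogen across a polar double bond would be strongly disfavoured. It reasoned that the strong Hb-Ha bond would have to break largely before the new bonds could compensate. It argued that the nitrogen on C5 would make transfer to that carbon harder, while O8 should become slightly more basic. The forecaster thought the alkenyl group would stabilise the amide further, and that opening the carbonyl pi bond would cost a little more, but the premise is mistaken: that group competes for the nitrogen lone pair and weakens amide resonance. On the forecaster's reasoning, the barrier should sit somewhat above that of a simple aldehyde. At the transition state Hb-Ha should be substantially stretched and still unbroken, because the new bonds should form in concert. As the more favourable new bond, O8-Hb should be the further along of the two. The forecaster concluded that the transition state would be late, because the reaction would lean endothermic and Hb-Ha would be far along in breaking.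

Now the calculation, one item at a time. What follows is electronic energy at M06-2X/def2-TZVP on geometries from B3LYP-D3(BJ)/def2-SVP in the gas phase wherever nothing else is named, with each barrier counted from the complex of the two partners. The path has a single stage, and the saddle point on it shows a single imaginary frequency of 1685i cm-1.

Next, what the climb is made of. The electronic distortion energy of partner A at B3LYP-D3(BJ)/def2-SVP in the gas phase, 51.6 kcal/mol, is larger than that of partner B, 11.7 kcal/mol. Beside that stands an electronic interaction energy of 0.9 kcal/mol between the two distorted partners at the transition state at B3LYP-D3(BJ)/def2-SVP in the gas phase. Now the height itself. With the saddle point and the minima on both sides kept as optimised at B3LYP-D3(BJ)/def2-SVP, the barrier in electronic energy above the complex of the two partners in the gas phase comes to 66.5 kcal/mol at B3LYP-D3(BJ)/def2-SVP, 67.3 kcal/mol at ωB97M-V/def2-TZVP and 69.6 kcal/mol at M06-2X/def2-TZVP. The blind forecast of 75.0 kcal/mol for the barrier in electronic energy above the complex of the two partners at M06-2X/def2-TZVP//B3LYP-D3(BJ)/def2-SVP in the gas phase came out 5.4 kcal/mol too high. The step as a whole comes with a reaction energy in electronic energy between the minima at the two ends of the path at M06-2X/def2-TZVP//B3LYP-D3(BJ)/def2-SVP in the gas phase that comes to -7.1 kcal/mol. The forecast that the reaction would lean endothermic does not hold in electronic energy at this level.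

On to the geometry, and to the bond that breaks. Hb-Ha goes from an Hb-Ha distance of 0.76 Å at the reactant end of the path to an Hb-Ha distance of 1.34 Å at the transition state. The forecast of 1.02 Å for Hb-Ha came out 0.32 Å too short. Take the oxygen side next. The path passes through an O8-Hb distance of 0.97 Å at the product end of the path at its end and an O8-Hb distance of 1.08 Å at the transition state at the crossing. The forecast of 1.25 Å for O8-Hb came out 0.17 Å too long. On the carbon side there is a C5-Ha distance of 2.03 Å, then a C5-Ha distance of 1.11 Å at the product end of the path.

For the electrons, the orbitals come in here: the gap from the HOMO of partner B to the LUMO of partner A at B3LYP-D3(BJ)/def2-SVP, 8.3 eV, is smaller than the gap from the HOMO of partner A to the LUMO of partner B at B3LYP-D3(BJ)/def2-SVP, 11.5 eV. Charges are IAO charges and bond orders are Wiberg bond orders in the IAO basis, at B3LYP-D3(BJ)/def2-SVP. On the hydrogens, Ha goes from Ha with a charge of -0.04 e at the reactant end of the path to Ha with a charge of -0.48 e at the transition state. Its partner atom Hb goes from Hb with a charge of 0.02 e at the reactant end of the path to Hb with a charge of 0.30 e at the transition state. Between the two molecules, partner A has taken up 0.18 e of charge at the transition state, and partner B has given up 0.18 e of charge at the transition state.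

The bond orders at the crossing come next: the calculation has Hb-Ha with a bond order of 0.26 at the transition state, O8-Hb with a bond order of 0.54 and C5-Ha with a bond order of 0.23. The old double bond stands as C5-O8 with a bond order of 1.22. In the imaginary mode, Hb-Ha makes up 69% of the stretching of the three forming and breaking bonds in the imaginary mode. Measured as progress, Hb-Ha stands at 73% of its change in bond order at the transition state, O8-Hb stands at 62% of its change in bond order and C5-Ha stands at 24% of its change in bond order. On average the three forming and breaking bonds stand at 53% of their change in bond order, with a synchronicity of 0.73 at the transition state.

Last item, the look of the transition state. The blind forecast that the transition state would be late does not hold: this is a central transition state.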